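The molecule is an open chain: an aldimine carbon sits on the inner carbon of a terminal alkene, and that same carbon carries an alkyne capped by an amino group. The product is drawn as an allene whose inner end carries the imine group and a carbanion carbon joined to an iminium nitrogen.

`[H]/N=[CH:8]/[C:5](=C)[C:4]#[C:6][NH2:2]>>[H]/N=[CH:8]/[C:4]([C-:6]=[NH2+:2])=[C:5]=C`

One bond forms, C8-C4, and one bond breaks, C5-C8: the imine group passes from the alkene carbon to the neighbouring alkyne carbon.

The Wiberg bond orders (IAO basis, at B3LYP-D3(BJ)/def2-SVP) of the bonds that change, each at the reactant end of the path, at the transition state and at the product end: C8-C4 0.00, 0.72, 1.05; C5-C8 1.04, 0.55, 0.02; N2-C6 1.23, 1.59, 1.65; C4-C6 2.59, 1.48, 1.07; C5-C4 1.13, 1.41, 1.71.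

C8 is the imine carbon, C4 the alkyne carbon next to the alkene, and C5 the alkene carbon that holds C8 at the start; these three atoms make up the ring of the transition state. In the calculation, among the bonds that form or break the one furthest along at the transition state is C8-C4, which forms, at 68% of its change in bond order; the one least far along is C5-C8, which breaks, at 48%.

The synchronicity at the transition state is 0.83: it is counted only over the bonds that form or break (C8-C4 and C5-C8), not over those that only change their order, and 1 would mean that all of them have gone through the same share of their change in bond order.

Atom by atom, the IAO charge, at B3LYP-D3(BJ)/def2-SVP, in e at the reactant end of the path, the transition state, the product end: N2 -0.46, -0.34, -0.34; C6 0.06, -0.05, -0.20; C4 -0.11, -0.09, -0.08; C8 0.05, 0.07, 0.05; C5 0.00, 0.06, 0.12.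

C6 is the outer alkyne carbon, the one bonded to the amino nitrogen, and the product drawing gives it the formal negative charge. By the computed charges, the largest shift toward negative charge among the labelled atoms on the way to the transition state is C6's: 0.11 e.

N2 is the amino nitrogen at the end of the chain, drawn with a formal positive charge in the product. For this atom the calculation finds that on the way to the transition state N2 has become more positive by 0.12 e: the largest such shift among the labelled atoms.

Reactant end of the path, transition state, product end: in that order, the sum of the Wiberg orders of the changing bonds that end at one atom: C6 (N2-C6 and C4-C6): 3.82, 3.07, 2.72, the transition state's neither the lowest nor the highest of the three by as much as 0.10.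

For the passage of the imine group from C5 to C4 the computed path shows a 62.7 kcal/mol barrier in electronic energy above the minimum at the reactant end of the path at ωB97M-V/def2-TZVP//B3LYP-D3(BJ)/def2-SVP in the gas phase.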